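`[H]/N=[C:9](/C)[O:6][CH2:7]O`

Which bonds have to be made and broken among C9, O6, C7 and H7 in `[H]/N=[C:9](/C)[O:6][CH2:7]O>>O[CH:7]=[O:6].[H]/N=[CH:9]/C`? In this step, as in every member of its class, a carbon-hydrogen bond forms, a carbon-hydrogen bond breaks, a carbon-oxygen bond breaks and a carbon-oxygen single bond becomes a double bond; the members are steps that start from one molecule, all from two public data sets and recomputed here. Of a structure only the changing bonds, and which of them have an atom in common, decide on membership; 9 non-hydrogen atoms is the largest member's size.

What is the reactant? It is a single open-chain molecule, neutral as drawn, in which the oxygen O6 bridges two carbons. On one side stands C9, which carries a methyl group and a double bond to a nitrogen bearing one hydrogen; C9 has no hydrogen of its own. On the other side stands C7, which carries a hydroxyl group, one unnamed hydrogen and H7.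

What has to change at these atoms? H7 passes from one carbon to the other: C7-H7 breaks and C9-H7 forms. C9-O6 breaks as well, and this splits the molecule in two at the bridging oxygen. C7-O6 rises to a double bond.

Which atoms make up the reacting centre at the saddle point? C9, O6, C7 and H7 form a ring of four atoms there.

What comes out? Two neutral molecules: formic acid, with O6 as the carbonyl oxygen on C7, and ethanimine, with the former H7 on C9 where O6 stood.

Counted from the minimum at the reactant end of the path: electronic energies, gas phase, geometries from B3LYP-D3(BJ)/def2-SVP throughout.

+4.5 kcal/mol: by so much this step's barrier moves from B3LYP-D3(BJ)/def2-SVP, 67.8 kcal/mol, to ωB97M-V/def2-TZVP, 72.3 kcal/mol. Over 64 steps of the class, computed alike, that change has a median of +2.5 kcal/mol; its middle eight tenths run from +1.3 kcal/mol to +4.9 kcal/mol: this step lies inside that span. An estimate for a next step of the class computed alike: its barrier at B3LYP-D3(BJ)/def2-SVP and the class's median on top, 2.4 kcal/mol either way, for the barrier at ωB97M-V/def2-TZVP; eight of ten or more of the counted steps bear that out. With nothing added this step's barriers at B3LYP-D3(BJ)/def2-SVP and at ωB97M-V/def2-TZVP lie 4.5 kcal/mol apart; the sum with the median, 70.3 kcal/mol, is 2.0 kcal/mol off, within the allowance. This step is itself among the 64 steps counted.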